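Problem. The carbamate ester of an enol acid rearranges and splits into two molecules: `C=[C:4](O[C:3](=O)[NH2:2])[C:6](=O)O>>C=[C:4]1O[C:3]1=O.O=[C:6](O)[NH2:2]`. How high is the barrier above the reactant, and what is the reaction energy? The convention in which both are wanted is given next. The RGD1 data set gives the saddle point and the energies: electronic energies at B3LYP-D3/TZVP in the gas phase, each side as the set optimised it, each molecule on its own. Ours, on the set's geometries, are the bond orders (Wiberg, IAO basis) and the IAO charges, at B3LYP-D3(BJ)/def2-SVP. The set assigned the saddle point to this reaction with a trained classifier, and it reports no path followed from it at a DFT level.

Solution. The drawn structures fix the bookkeeping. In the reactant `C=[C:4](O[C:3](=O)[NH2:2])[C:6](=O)O`, C4 carries the carboxyl carbon C6 and, through an oxygen, the carbamate carbon C3, which bears the amino nitrogen N2. In the products, `C=[C:4]1O[C:3]1=O` holds C3 and C4 in a three-membered ring with that oxygen, and `O=[C:6](O)[NH2:2]` holds N2 on C6. Hence C3-C4 forms and C6-N2 forms, whereas C6-C4 breaks and C3-N2 breaks. The reacting atoms form a ring of four atoms at the transition state.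

What height would one give such an exchange from the structures alone? The forecaster reasoned that cleaving a bond between two trigonal carbons is costly and that no hydrogen shuttle would ease the exchange. It thought that bending C3 toward C4 would cost energy before any compensation arrives, so the barrier was expected to be that of a heavy-atom four-centre exchange. The forecaster reasoned that the nitrogen lone pair could attack C6. The breaking C6-C4 bond should then be markedly stretched at the saddle point. The forecaster pictured C6-N2 as largely formed there but expected it to stay longer than a final amide-type bond, since the nitrogen would still be partly attached to C3.

The optimised saddle point shows a C6-C4 distance of 2.12 Å at the transition state and a C6-N2 distance of 1.53 Å. For the breaking bond, the forecast of 2.10 Å for C6-C4 is 0.02 Å shorter than the calculated value and counts as a hit. The forecast of 1.55 Å for C6-N2 is 0.02 Å longer than the calculated value and counts as a hit. How far the exchange at C6 has come in bond order is stated directly: C6-C4 stands at 70% of its change in bond order, and C6-N2 stands at 66% of its change in bond order. The other pair of bonds completes the ring: C3-C4 stands at 46% of its change in bond order, and C3-N2 stands at 40% of its change in bond order.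

Now the energies. The calculation finds a barrier above the reactant that comes to 98.9 kcal/mol. On this height, the blind forecast of 90.0 kcal/mol for the barrier lies 8.9 kcal/mol under the calculated value. The two products give a reaction energy that comes to 55.2 kcal/mol. The way back has a reverse barrier above the separate products that comes to 43.7 kcal/mol.

Answer: a barrier of 98.9 kcal/mol above the reactant at B3LYP-D3/TZVP; a reaction energy of 55.2 kcal/mol at B3LYP-D3/TZVP.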